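You have two bonds to make and one to break in `C[C:9]#[C:6]C.Brc1ccc([S:8][OH:5])cc1>>C/[CH:9]=[C:6](\C)[S@:8](c1ccc(Br)cc1)=[O:5]`: C9-H5 and C6-S8 form, and O5-H5 breaks. The step drawn here, read from left to right, is a syn addition of a sulfenic acid to an alkyne over five centres, giving the vinyl sulfoxide. What are the two molecules on the left? One is the alkyne `C[C:9]#[C:6]C`, a chain of four carbons with C9 and C6 joined by a triple bond and one methyl group on each of them. The other is the sulfenic acid `[OH:5][S:8]c1ccc(Br)cc1`: S8 carries a benzene ring with bromine para to it, and also O5, which bears H5. And on the right? You find one molecule, the vinyl sulfoxide `C/[CH:9]=[C:6](\C)[S@@:8](=[O:5])c1ccc(Br)cc1`. Where does H5 end up? It passes from O5 to C9, and C9 now bears the former H5 and a methyl group. C6 bears a methyl group and S8, and C9-C6 is drawn as a double bond. The sulfur-oxygen link, drawn single in the acid, is drawn double in the sulfoxide, and S8 is drawn with a defined configuration. What about the geometry of the double bond? As drawn, the two methyl groups stand cis to each other, and H5 and S8 stand cis as well.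

The comparison is of electronic energies in the gas phase; the geometries come from B3LYP-D3(BJ)/def2-SVP and stay the same at both levels; reaction energies are differences between the separate, relaxed molecules of the two sides. This step's reaction energy is -21.9 kcal/mol at B3LYP-D3(BJ)/def2-SVP and -27.4 kcal/mol at ωB97M-V/def2-TZVP; the shift is -5.5 kcal/mol. Over 289 counted steps of this class, the shift has its median at -4.4 kcal/mol; -5.1 kcal/mol to -2.8 kcal/mol holds eight of ten; among those counted, this step lies under that span. As to a further step of the class, the estimate of the reaction energy at ωB97M-V/def2-TZVP is the value at B3LYP-D3(BJ)/def2-SVP less 4.4 kcal/mol; 1.6 kcal/mol is the margin (how far that span reaches from its median); that margin is on the change of level alone. For this step the rule yields -21.9 kcal/mol less 4.4 kcal/mol, that is -26.3 kcal/mol, against -27.4 kcal/mol at ωB97M-V/def2-TZVP, 1.1 kcal/mol away, inside the margin; a step beyond the span's end nearer the median can still lie inside the margin, which is the span's longer side.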